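`C[CH2:4][NH:6]/[C:7](O)=[N:3]/N`

As drawn, an ethyl group sits on N6 through its methylene carbon C4, N6 also has one hydrogen, C7 has a hydroxyl group, and N3 has an amino group: `C[CH2:4][NH:6]/[C:7](O)=[N:3]/N>>[H]/[N:6]=[C:7](\O)[N:3](N)[CH2:4]C`. The class of this step gathers steps that start from one molecule, drawn from two public data sets and recomputed alike, in each of which, as here, a carbon-nitrogen bond forms, a carbon-nitrogen bond breaks, a carbon-nitrogen single bond becomes a double bond and a carbon-nitrogen double bond becomes a single bond. The sorting looks at the changing bonds and at which of them share an atom, at nothing beyond in the molecule; the members hold up to 9 non-hydrogen atoms. The reactant is a single open-chain molecule, and C7 is bonded to three heteroatoms: N6 by a single bond, N3 by a double bond, and the hydroxyl oxygen. N3 carries a second nitrogen, the amino one, so the reactant holds three nitrogens in all, and only N3 and N6 take part in the changing bonds. N3 and N6 are both bonded to C7 and have no bond to each other, so the new bond joins C4 to a nitrogen two bonds away from N6. C4-N6 breaks and C4-N3 forms in the same step. N6-C7 rises to a double bond and C7-N3 drops to a single bond. At the saddle point C4, N3, C7 and N6 form a ring of four atoms. In the product N3 bears the ethyl group next to its amino group, and N6 has its one hydrogen as its only substituent. Gas phase, electronic energies, barriers from the minimum at the reactant end of the path; the geometries come from B3LYP-D3(BJ)/def2-SVP. The barrier of this step: 79.5 kcal/mol at M06-2X/def2-TZVP; 77.3 kcal/mol at ωB97M-V/def2-TZVP; the move, -2.2 kcal/mol. Over 83 steps of the class, computed alike, that change has a median of -1.7 kcal/mol; its middle eight tenths run from -2.7 kcal/mol to -1.2 kcal/mol: this step lies inside that span. The barrier at M06-2X/def2-TZVP with the class's median added came within 1.0 kcal/mol of the barrier at ωB97M-V/def2-TZVP in eight of ten or more of these steps: allow for as much on a next step of the class. If nothing is added, this step's barrier at M06-2X/def2-TZVP is 2.2 kcal/mol off the one at ωB97M-V/def2-TZVP; once the median is added the distance is 0.5 kcal/mol (the sum: 77.8 kcal/mol): within the allowance. This step belongs to the 83 steps counted.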